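Which molecules stand on the two sides of `C=C[N:7]=[N+:8]=[N-:5].CCC(=O)[C:3](C)=[CH2:1]>>C=C[N:7]1[N:8]=[N:5][CH2:1][C@@:3]1(C)C(=O)CC`, and which bonds between the labelled atoms are new and which are gone? The bonds change in a ring of five atoms: N7, N8, N5, C1 and C3. The step drawn here, read from left to right, is a 1,3-dipolar cycloaddition of an azide to an alkene. On the left stands the azide, a chain of three nitrogens, N7, N8 and N5, with a vinyl group on N7; as drawn, N8 carries the formal positive charge and N5 the formal negative one. Its partner is an alkene that is also an ethyl ketone. C3 carries a methyl group and the carbonyl group of that ketone, while C1 is a methylene end. On the right stands one molecule, whose ring holds three nitrogens and two carbons. Two bonds form: N7-C3, which joins the vinyl-bearing end of the azide to the substituted alkene carbon, and N5-C1, which joins the negatively charged end of the azide to the methylene end. C3-C1 drops to a single bond, and N7-N8 drops to a single bond. No bond between two atoms is gone from the drawing. In the product, N8 and N5 are joined by the one double bond of the ring, and neither bears a formal charge. C3 is a stereocentre there, drawn in one configuration. Both reaction energies are differences between the separate, relaxed molecules of the two sides, product side less reactant side; the class is one in which two molecules become one; the geometries, the harmonic frequencies and the energies all come from one level, B3LYP-D3(BJ)/def2-SVP in the gas phase. For this step the calculation gives a reaction energy of -28.5 kcal/mol in electronic energy and of -24.8 kcal/mol with zero-point energy: its correction is +3.7 kcal/mol. Zero-point energy is what vibrations hold even at absolute zero; one molecule made from two has more vibrations than the two had together. Across all classes, over 22,029 computed steps in which two molecules become one (none larger than 28 non-hydrogen atoms), the median correction is +4.5 kcal/mol, four in five from +3.4 kcal/mol to +5.6 kcal/mol; where no class is known, add 4.5 kcal/mol to the electronic reaction energy and keep a margin of 1.1 kcal/mol. That count is mostly of cycloadditions, though, and a whole class of any kind can lie outside its margin. For the 636 steps counted in this class alone the correction has a median of +4.0 kcal/mol and spans +3.6 kcal/mol to +4.5 kcal/mol in four cases of five; the step told here stands inside that range. For a further step of the class: add 4.0 kcal/mol to its electronic reaction energy to obtain the one with zero-point energy; margin 0.5 kcal/mol, that range's farthest reach from its median; a margin here is on the correction alone, not on the reaction energy's own accuracy. On this step, by the count of molecules alone, -28.5 kcal/mol plus 4.5 kcal/mol gives -24.0 kcal/mol, 0.8 kcal/mol from the computed -24.8 kcal/mol: inside the count's margin of 1.1 kcal/mol. With the class's median instead, -28.5 kcal/mol plus 4.0 kcal/mol makes -24.5 kcal/mol, 0.3 kcal/mol away from the computed -24.8 kcal/mol, inside the class's margin of 0.5 kcal/mol; here the class's rule comes nearer.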